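`C[C@@]1(S(C)(=O)=O)C[C@:6]2(C)[N:3]=[N:1][C@H:9]1[N:4]=[N:5]2`

I start with what the drawing gives me. C6 carries a methyl group. C9 carries one hydrogen, and its ring neighbour is the quaternary carbon with a methyl and a methylsulfonyl group. A methylene joins that carbon to C6. Three bridges span C6 and C9: N3 and N1 make one azo bridge, N4 and N5 another, and the two carbons the third.

What has to happen? C6-N5 breaks. N4-C9 breaks. That releases dinitrogen, `N#N`. C6-N3 rises to a double bond, C9-N1 rises to a double bond, and N1-N3 drops to a single bond. I am left with the six-membered ring of `CC1=NN=C[C@](C)(S(C)(=O)=O)C1`.

The forecaster reasoned that the new triple bond would supply a strong driving force. It expected the conjugation in the new ring to add to that. It thought the substituents would shift the step only mildly. The forecaster expected a barrier below that of a hydrocarbon fragmentation of the same kind. It expected a strongly downhill reaction.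

Now I need numbers. The convention comes first: unless something else is named, an energy here is an electronic energy at ωB97M-V/def2-TZVP on geometries from B3LYP-D3(BJ)/def2-SVP in the gas phase, and a barrier is counted from the reactant at its lowest located minimum. The climb to the saddle point comes to a barrier of 10.7 kcal/mol in electronic energy above the reactant at its lowest located minimum at ωB97M-V/def2-TZVP//B3LYP-D3(BJ)/def2-SVP in the gas phase. On the climb itself, the blind forecast of 17.0 kcal/mol for the barrier in electronic energy above the reactant at its lowest located minimum at ωB97M-V/def2-TZVP//B3LYP-D3(BJ)/def2-SVP in the gas phase came out 6.3 kcal/mol too high. For the whole step, the calculation arrives at a reaction energy of -38.1 kcal/mol in electronic energy between the separate, relaxed molecules of the two sides at ωB97M-V/def2-TZVP//B3LYP-D3(BJ)/def2-SVP in the gas phase. The blind forecast of -52.0 kcal/mol for the reaction energy in electronic energy between the separate, relaxed molecules of the two sides at ωB97M-V/def2-TZVP//B3LYP-D3(BJ)/def2-SVP in the gas phase came out 13.9 kcal/mol too low.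

Now I keep the same saddle point and change the kind of energy. Zero-point energy comes in first, and I have a barrier of 8.9 kcal/mol in electronic energy with zero-point energy above the reactant at its lowest located minimum at ωB97M-V/def2-TZVP//B3LYP-D3(BJ)/def2-SVP in the gas phase. Enthalpy brings me to a barrier of 9.2 kcal/mol in enthalpy above the reactant at its lowest located minimum at ωB97M-V/def2-TZVP//B3LYP-D3(BJ)/def2-SVP in the gas phase. Free energy gives me a barrier of 8.6 kcal/mol in free energy (harmonic, 1 atm) above the reactant at its lowest located minimum at ωB97M-V/def2-TZVP//B3LYP-D3(BJ)/def2-SVP in the gas phase.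

The treatment of low modes after Grimme places each vibration's entropy between that of a harmonic oscillator and that of a free rotor, closer to the rotor the softer the vibration, and it keeps zero-point energy and enthalpy harmonic. With it I note a barrier of 8.6 kcal/mol in free energy (low modes after Grimme, 1 atm) above the reactant at its lowest located minimum at ωB97M-V/def2-TZVP//B3LYP-D3(BJ)/def2-SVP in the gas phase. Changing the standard state gives a barrier of 8.6 kcal/mol in free energy (low modes after Grimme, 1 M) above the reactant at its lowest located minimum at ωB97M-V/def2-TZVP//B3LYP-D3(BJ)/def2-SVP in the gas phase. The harmonic treatment at that standard state gives a barrier of 8.6 kcal/mol in free energy (harmonic, 1 M) above the reactant at its lowest located minimum at ωB97M-V/def2-TZVP//B3LYP-D3(BJ)/def2-SVP in the gas phase.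

Last, I hold the geometries and swap the method. With the saddle point and the minima on both sides kept as optimised at B3LYP-D3(BJ)/def2-SVP, the barrier in electronic energy above the reactant at its lowest located minimum in the gas phase comes to 7.7 kcal/mol at B3LYP-D3(BJ)/def2-SVP, 7.8 kcal/mol at B3LYP-D3(BJ)/6-31G(d), 9.4 kcal/mol at M06-2X/def2-TZVP, 10.9 kcal/mol at ωB97X-D/def2-TZVP and 10.7 kcal/mol at ωB97M-V/def2-TZVP. Taking them one at a time, set against B3LYP-D3(BJ)/def2-SVP, B3LYP-D3(BJ)/6-31G(d)//B3LYP-D3(BJ)/def2-SVP moves the barrier, counted from the reactant at its lowest located minimum, by 0.1 kcal/mol, which counts as about the same, both in electronic energy in the gas phase. Next, set against B3LYP-D3(BJ)/def2-SVP, M06-2X/def2-TZVP//B3LYP-D3(BJ)/def2-SVP raises the barrier, counted from the reactant at its lowest located minimum, by 1.7 kcal/mol, both in electronic energy in the gas phase. Then set against B3LYP-D3(BJ)/def2-SVP, ωB97X-D/def2-TZVP//B3LYP-D3(BJ)/def2-SVP raises the barrier, counted from the reactant at its lowest located minimum, by 3.2 kcal/mol, both in electronic energy in the gas phase.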